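What can I work out from the drawing alone for this step, `C(C)(C)n1cnnc1-c1cccc(n1)NC(=O)[c:8]1[nH]c2c(cccc2-c2cn[nH]c2)[cH:7]1.[CH3:5]>>[CH3:5][C@@H:7]1c2cccc(c2N[C:8]1C(=O)Nc1nc(ccc1)-c1nncn1C(C)C)-c1cn[nH]c1`?

Take the two reacting carbons. C7 carries one hydrogen and sits in the five-membered ring beside C8. C8 is bonded to the ring nitrogen and carries the amide carbonyl. The amide nitrogen carries a pyridine ring, and that ring carries a triazole with an isopropyl group. The pyrazole ring sits on the fused benzene ring, on the carbon next to the one bearing the ring nitrogen. C5 is the carbon of the methyl radical. One bond forms, C7-C5, and in the drawn product C8-C7 falls to a single bond. In that product C8 is the radical carbon, and C7 carries the methyl group and its hydrogen.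

What happens here is an addition of a small carbon radical to a ring carbon of a five-membered aromatic ring.

The forecaster reasoned that the cost would lie in pyramidalizing C5 and C7 and in giving up part of the delocalization of the five-membered ring. It expected the ring nitrogen and the carbonyl to stabilize the radical on C8. Lost delocalization should push the barrier up, and the stabilization should pull it down. The forecaster expected the step to release energy. It reasoned that the transition state would be early and that C7-C5 would be long there.

Now the saddle point. The computed structure has C7-C5 measuring 2.28 Å at the saddle point and a C8-C7 distance of 1.40 Å in the transition state. The forecast of 2.32 Å for C7-C5 lay 0.04 Å too long. The ring bond shows C8-C7 measuring 1.37 Å in the path's first minimum and a C8-C7 distance of 1.51 Å at the path's product end. The new bond has a C7-C5 length of 1.54 Å at the product end.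

How high is the climb? Barriers start from the isolated molecules, as gas-phase electronic energy. The neural network potential OrbMol v2 produced the geometries and energies. The calculation shows a 4.9 kcal/mol barrier. The blind forecast of 6.0 kcal/mol for the barrier lay 1.1 kcal/mol too high. The step as a whole comes to a -30.1 kcal/mol reaction energy between the separate, relaxed molecules of both sides. The barrier belongs to one initial conformer. The potential was trained to match ωB97M-V with def2-TZVPD. To match DFT on similar steps, the energy of the separated reactants was raised by four tenths of a kcal/mol.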